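How far apart lie the barriers that two kinds of calculation give for the step `[H]/N=[N:2]/[CH3:9].[H]/N=[CH:5]\C>>[CH4:9].[H]/N=[N:2]\[C:5](C)=N\[H]`, where does that gap stand among the steps of its class, and what is to be allowed for on a next step? In `[H]/N=[N:2]/[CH3:9]` a methyl group, C9, sits on N2, and in `[H]/N=[CH:5]\C` C5 carries a methyl group and the hydrogen H5. In this step a carbon-hydrogen bond forms, a carbon-nitrogen bond forms, a carbon-hydrogen bond breaks and a carbon-nitrogen bond breaks; the steps of its class, steps that start from two molecules, taken from a public data set and computed anew, all share this pattern of bonds between the same elements. For the class it counts which bonds change and which of them share an atom, nothing else in the molecules; no member has more than 9 non-hydrogen atoms. The molecule with N2 is methyldiazene: N2 has a double bond to a nitrogen that bears one hydrogen, and N2 itself bears no hydrogen. The molecule with C5 is ethanimine: the remaining partner of C5 is a nitrogen, joined to it by a double bond and bearing one hydrogen. In the step, C5-H5 breaks and C9-N2 breaks. At the saddle point the reacting atoms N2, C9, H5 and C5 form a ring of four atoms. The new bonds are C9-H5, which gives methane, `[CH4:9]`, and N2-C5, which joins the two nitrogen-bearing fragments into `[H]/N=[N:2]\[C:5](C)=N\[H]`. In that product N2 bears C5 in the place of C9, and C5 bears N2 in the place of H5. Geometries from B3LYP-D3(BJ)/def2-SVP; on them electronic energies in the gas phase, barriers from the separated molecules. This step's barrier is 79.2 kcal/mol at B3LYP/def2-SVP and 74.3 kcal/mol at B3LYP-D3(BJ)/def2-SVP: it moves by -4.9 kcal/mol. That move has a median of -6.4 kcal/mol in its class (60 steps computed alike) and runs from -8.8 kcal/mol to -4.9 kcal/mol in eight of ten: this step lies at the upper edge of that span. Take the barrier at B3LYP/def2-SVP of a next step computed alike and add the median of its class; the barrier at B3LYP-D3(BJ)/def2-SVP should lie within 2.4 kcal/mol of that: of the steps counted, eight of ten or more bear that out. This step's own barriers, 79.2 kcal/mol at B3LYP/def2-SVP and 74.3 kcal/mol at B3LYP-D3(BJ)/def2-SVP, differ by 4.9 kcal/mol; with the median added the sum reads 72.8 kcal/mol and misses by 1.5 kcal/mol: within the allowance. This step is itself among the 60 steps counted.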